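The question is what the step `C[CH2:5][C:3][O:6]C>>C/[CH:5]=[CH:3]/[O:6]C` has to do to its bonds and how high its barrier is.

H5-C3 has to form and H5-C5 has to break, and C5-C3 rises to a double bond. Taken atom by atom, the reactant `C[CH2:5][C:3][O:6]C` is a carbene: C3 carries two bonds as drawn, one to C5 and one to O6, and no hydrogen at all. O6 links C3 to a methyl group, so C3 bears a methoxy group. C5 is a methylene carbon. Its four bonds go to the terminal methyl group, to C3 and to two hydrogens, one of them H5.

H5 is the one atom that moves from one neighbour to another: it leaves C5 and ends up on the adjacent C3. The product `C/[CH:5]=[CH:3]/[O:6]C` is an enol ether. There C3 carries the former H5, O6 and the double bond to C5, four bonds counted by order, and C5 carries the methyl group, one hydrogen and that double bond. As drawn, the methyl group on C5 and the methoxy group on C3 stand on opposite sides of the double bond.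

The chain of carbon, carbon, carbon, oxygen, carbon runs unbroken on both sides of the arrow, and reactant and product are isomers. O6 is bonded to C3 in both drawings, and neither methyl group takes part in the bond changes as drawn. What remains is the height of the barrier for moving H5 from C5 to C3.

No structure was relaxed in a solvent: each number there rests on single points at the gas-phase geometries and is set against the gas phase; energies are electronic, at B3LYP-D3(BJ)/def2-SVP, the barrier counted from the minimum at the reactant end of the path; 0.5 kcal/mol or less counts as about the same. The hydrogen shift has a barrier of 20.2 kcal/mol in the gas phase in the calculation. Acetonitrile raises the barrier by 0.3 kcal/mol in the conductor-like model and leaves it unchanged to the tenth of a kcal/mol in SMD: both count as about the same as in the gas phase. Toluene raises the barrier by 0.2 kcal/mol in the conductor-like model and lowers it by 0.3 kcal/mol in SMD: both count as about the same as in the gas phase. Between the two solvents in the conductor-like model the barrier differs by 0.1 kcal/mol, which counts as about the same. The charges are IAO charges. The named atoms are C3, the carbene carbon of the reactant; C5, the methylene carbon beside it; O6, the oxygen of the methoxy group; and H5, the hydrogen that shifts: at them H5-C3 forms, H5-C5 breaks and C5-C3 rises to a double bond. At the transition state the named atoms bear 0.17 e more charge, signs aside, than at the reactant end of the path. In every 100 steps computed alike whose named atoms bear over 0.10 e more charge, signs aside, at the transition state, acetonitrile in the conductor-like model lowers the barrier in 62, raises it in 17 and leaves it about the same in 21: this step belongs to the 21 with about the same barrier; in SMD acetonitrile leaves this step's barrier about the same.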